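The same two molecules, `C=C=O` and `C#CCOC`, can join in two ways, and what differs between the paths is which alkyne carbon meets which carbon of the other molecule. In `O=[C:1]=[CH2:4]` the carbonyl carbon is C1 and the methylene carbon is C4; in `COC[C:2]#[CH:3]` the substituted carbon is C2, which carries the methoxymethyl group, and the unsubstituted carbon is C3, which carries a hydrogen. On the substituted carbon to carbonyl carbon path, `O=[C:1]=[CH2:4].COC[C:2]#[CH:3]>>COC[C:2]1=[CH:3][CH2:4][C:1]1=O`, C1-C2 forms and C4-C3 forms, and the product is `COCC1=CCC1=O`. On the unsubstituted carbon to carbonyl carbon path, `O=[C:1]=[CH2:4].COC[C:2]#[CH:3]>>COC[C:2]1=[CH:3][C:1](=O)[CH2:4]1`, C1-C3 forms and C4-C2 forms, and the product is `COC[C:2]1=[CH:3][C:1](=O)[CH2:4]1`. Each product holds a four-membered ring. On both paths C4-C1 drops to a single bond and the triple bond C2-C3 drops to a double bond. The products differ in one connection: in `COCC1=CCC1=O` the ring carbon bearing the side chain is bonded to the carbonyl carbon, and in `COCC1=CC(=O)C1` that ring carbon is bonded to the methylene carbon.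

Throughout, by bond order is meant the Wiberg bond order in the IAO basis, at B3LYP-D3(BJ)/def2-SVP. The open questions are plain. How far has each new bond come at each transition state? How high is each barrier? Do the two paths stand apart in energy at all?

Take the path that joins C1 to C2. Here the calculation finds 2.50 Å for C4-C3 and 1.70 Å for C1-C2 at the transition state of the substituted carbon to carbonyl carbon path. How far has each of these bonds travelled? C1-C2 has covered 61% of the way to its product bond order, and C4-C3 has covered 29% of the way to its product bond order.

Now the path that joins C1 to C3, with C4 going to C2. The optimised structure has 2.54 Å for C4-C2 and 1.64 Å for C1-C3 at the transition state of the unsubstituted carbon to carbonyl carbon path. And the progress of these two bonds? C1-C3 has covered 67% of the way to its product bond order, and C4-C2 has covered 29% of the way to its product bond order.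

Energies enter here, and one convention covers them: unless something else is named, an energy here is an electronic energy at ωB97M-V/def2-TZVP on geometries from B3LYP-D3(BJ)/def2-SVP in the gas phase, and a barrier is counted from the separated molecules. Each path has its barrier, and the two stand side by side: the barrier in electronic energy above the separated molecules at ωB97M-V/def2-TZVP//B3LYP-D3(BJ)/def2-SVP in the gas phase on the unsubstituted carbon to carbonyl carbon path, 29.3 kcal/mol, and that on the substituted carbon to carbonyl carbon path, 30.1 kcal/mol, are about the same. How wide is the gap between them? The barrier in electronic energy above the separated molecules at ωB97M-V/def2-TZVP//B3LYP-D3(BJ)/def2-SVP in the gas phase of the substituted carbon to carbonyl carbon path and that of the unsubstituted carbon to carbonyl carbon path lie 0.8 kcal/mol apart, which counts as about the same. On the choice of path, the unsubstituted carbon to carbonyl carbon path and the substituted carbon to carbonyl carbon path lie too close to name a winner.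

The two transition states can still be set side by side, bond by bond. Within each, which forming bond has come further? At the transition state of the substituted carbon to carbonyl carbon path, C4-C3 is less advanced than C1-C2. At the transition state of the unsubstituted carbon to carbonyl carbon path, C4-C2 is less advanced than C1-C3. Where on the way from the molecules to the products does each saddle point stand? The transition state is central in both paths.

What do the two ring products come to in energy? The reaction energy in electronic energy between the separate, relaxed molecules of the two sides at ωB97M-V/def2-TZVP//B3LYP-D3(BJ)/def2-SVP in the gas phase on the unsubstituted carbon to carbonyl carbon path, -39.9 kcal/mol, and that on the substituted carbon to carbonyl carbon path, -39.3 kcal/mol, are about the same.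

One further comparison concerns the method used for the geometries. What do the barriers look like when read with that method alone? The barrier in electronic energy above the separated molecules at B3LYP-D3(BJ)/def2-SVP in the gas phase on the substituted carbon to carbonyl carbon path, 23.4 kcal/mol, is higher than that on the unsubstituted carbon to carbonyl carbon path, 22.1 kcal/mol.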